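Notes to self on the ring closure of `COC(=O)[C:1](C#N)=[N+:9]=[N-:7]` with `N#C[CH:6]=[CH2:2]`, giving `COC(=O)[C@:1]1(C#N)[N:9]=[N:7][C@H:6](C#N)[CH2:2]1`.

Start with what sits where. In the diazo compound, C1 carries a methyl ester group and a cyano group, and it is joined to N9, which bears the formal positive charge. N9 is joined to the terminal N7, which bears the formal negative charge. In the alkene, C2 is the plain methylene end and C6 carries a cyano group and one hydrogen. The product is a five-membered ring in the sequence C1, N9, N7, C6, C2. C1 keeps its ester and cyano groups there, and C6 keeps its cyano group.

Bookkeeping of the bonds comes next. Two bonds form: C1-C2 is a new bond, and N7-C6 is a new bond. C1-N9 drops to a single bond, and C2-C6 drops to a single bond. At the saddle point the reacting atoms make a ring of five atoms, and the ester carbonyl group is s-trans to the C1-N9 bond.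

Open questions for the walk along the path. Where does the transition state lie? How high is the barrier? Do the bonds change in one go or in separate phases? How long are C1-C2 and N7-C6 at points on either side of the top?

Conventions, said one time: by bond order is meant the Wiberg bond order in the IAO basis, and what follows is electronic energy at B3LYP-D3(BJ)/def2-SVP in the gas phase wherever nothing else is named, with each barrier counted from the complex of the two partners.

The thing to look at on the reactant side of the top is the pair of gaps between the two molecules. 25% into the stretch of the path in which the bonds change, the electronic energy at B3LYP-D3(BJ)/def2-SVP in the gas phase stands at 19.8 kcal/mol above the complex of the two partners; C1-C2 is 2.33 Å long (bond order 0.19), N7-C6 is 2.40 Å long (0.14).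

Now the location of the top. In the calculation, the transition state lies at 44% of the stretch of the path in which the bonds change. On its character, judged by how far the bond changes have come, the transition state is central.

How high is it? The path's own top corresponds to a barrier in electronic energy above the complex of the two partners at B3LYP-D3(BJ)/def2-SVP in the gas phase that comes to 24.0 kcal/mol. A single-point energy on the same geometries yields a barrier in electronic energy above the complex of the two partners at ωB97M-V/def2-TZVP//B3LYP-D3(BJ)/def2-SVP in the gas phase that comes to 27.0 kcal/mol.

What about the phases of bond change? Here along the path the bonds change in one stage. For the two new bonds taken one by one, C1-C2 is half changed at 47% of the stretch of the path in which the bonds change, and N7-C6 is half changed at 55% of that stretch.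

Next, look beyond the top at the same two distances in the closing ring, and at where the energy stands relative to the starting complex. 77% into the stretch of the path in which the bonds change, the electronic energy at B3LYP-D3(BJ)/def2-SVP in the gas phase stands at 9.1 kcal/mol above the complex of the two partners; C1-C2 is 1.68 Å long (bond order 0.87), N7-C6 is 1.94 Å long (0.68).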